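`C[Si](C)(C)O[C:9]1=[C:1](C)[CH2:10][CH:4]=[CH:6][CH2:7]1`

A trimethylsilyloxy group on C9 and a methyl group on C1 are what I read off at the reacting carbons in `C[Si](C)(C)O[C:9]1=[C:1](C)[CH2:10][CH:4]=[CH:6][CH2:7]1>>C[Si](C)(C)O[c:9]1[c:1](C)[cH:10][cH:4][cH:6][cH:7]1.[H][H]`. The step drawn here, read from left to right, is a loss of dihydrogen from a cyclohexa-1,4-diene to an arene.

The reactant is a single six-membered carbon ring with two drawn double bonds, C9-C1 and C4-C6. The two ring methylene carbons, C7 and C10, lie between those double bonds: C7 is bonded to C9 and C6, and C10 is bonded to C1 and C4. C7 and C10 are separated by two ring atoms on each side. Each of these methylene carbons carries two hydrogens, and one of each pair is named here after its carbon: H7 on C7, H10 on C10. C7 therefore has the oxygen-bearing carbon as a neighbour, and C10 has the methyl-bearing carbon. C4 and C6 each carry one hydrogen and no other group. The oxygen on C9 links the ring to a silicon atom with three methyl groups.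

Two bonds break: C7-H7 and C10-H10. One bond forms: H7-H10, joining the two named hydrogens, and that pair leaves as dihydrogen. Four ring bonds gain double-bond character: C7-C9, C7-C6, C1-C10 and C10-C4. The two double bonds drawn in the reactant drop in bond order. What is new in the product is the arene ring, with all six ring bonds drawn as arene bonds and one hydrogen left on each of C7 and C10.

Barriers from the reactant at its lowest located minimum, in electronic energy, in the gas phase, on geometries optimised at B3LYP-D3(BJ)/def2-SVP. This step's barrier reads 52.0 kcal/mol at M06-2X/def2-TZVP and 51.1 kcal/mol at ωB97M-V/def2-TZVP, a move by -0.9 kcal/mol. The class's own record, 73 steps computed alike: a median move of -0.7 kcal/mol, eight of ten from -0.9 kcal/mol to -0.4 kcal/mol: this step lies at the lower edge of that span. What to allow for on a next step of this class computed alike: 0.3 kcal/mol around the barrier at M06-2X/def2-TZVP with the class's median added, as in eight of ten or more of these steps. This step's own sum, 51.3 kcal/mol, misses its barrier at ωB97M-V/def2-TZVP by 0.2 kcal/mol: within the allowance.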